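In `CC[N:1]=[N+:3]=[N-:7].CCCC[C:4]#[CH:5]>>CCCC[c:4]1[n:1](CC)[n:3][n:7][cH:5]1`, the bonds that have to be made are N1-C4 and N7-C5. Neither of them exists in the reactants: `CC[N:1]=[N+:3]=[N-:7]` is a chain of three nitrogens with an ethyl group on N1, and `[CH:5]#[C:4]CCCC` carries a butyl group on C4 and a hydrogen on C5, with a triple bond between those two carbons. As drawn, no bond has to be broken outright: the links N1-N3, N3-N7 and C4-C5 remain in the product. In `CCCC[c:4]1[cH:5][n:7][n:3][n:1]1CC`, the atoms C4, N1, N3, N7 and C5 make up a five-membered ring, with the butyl-bearing C4 bonded to the ethyl-bearing N1 and the hydrogen still on C5.

As drawn, from left to right, this step is a 1,3-dipolar cycloaddition of an azide to an alkyne.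

The saddle point, where the reacting atoms form a ring of five atoms, and the minima on both sides were optimised at B3LYP-D3(BJ)/def2-SVP. Each further level is a single point on those geometries. What happens to the barrier when these structures are taken to another level? In which direction does each shift go, and by how much? And what becomes of the reaction energy? Unless something else is named, an energy here is an electronic energy at B3LYP-D3(BJ)/def2-SVP in the gas phase, and a barrier is counted from the separated molecules.

Three further levels are taken in turn, one functional after another, the two that share a basis set standing first. For the first of them, going from B3LYP-D3(BJ)/def2-SVP to B3LYP/6-31G(d)//B3LYP-D3(BJ)/def2-SVP, in electronic energy in the gas phase, raises the barrier, counted from the separated molecules, by 4.5 kcal/mol. With that basis set kept and the functional changed, going from B3LYP-D3(BJ)/def2-SVP to M06-2X/6-31G(d)//B3LYP-D3(BJ)/def2-SVP, in electronic energy in the gas phase, raises the barrier, counted from the separated molecules, by 3.6 kcal/mol. The third level returns to the basis set of the geometry, and there going from B3LYP-D3(BJ)/def2-SVP to PBE0-D3(BJ)/def2-SVP//B3LYP-D3(BJ)/def2-SVP, in electronic energy in the gas phase, moves the barrier, counted from the separated molecules, by 0.2 kcal/mol, which counts as about the same.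

What, then, are the barriers themselves? Level after level on the same structures (the saddle point and the minima on both sides, from B3LYP-D3(BJ)/def2-SVP), the barrier in electronic energy above the separated molecules in the gas phase reads 14.3 kcal/mol at B3LYP-D3(BJ)/def2-SVP, 18.8 kcal/mol at B3LYP/6-31G(d), 17.9 kcal/mol at M06-2X/6-31G(d) and 14.1 kcal/mol at PBE0-D3(BJ)/def2-SVP.

Now the reaction energies, taken in the same order of levels on the same minima. The passage from the separated reactants to the ring comes with a reaction energy of -75.0 kcal/mol between the separate, relaxed molecules of the two sides, in electronic energy at B3LYP-D3(BJ)/def2-SVP in the gas phase. The first single point on those minima brings a reaction energy of -69.5 kcal/mol between the separate, relaxed molecules of the two sides, in electronic energy at B3LYP/6-31G(d)//B3LYP-D3(BJ)/def2-SVP in the gas phase. Next in line stands a reaction energy of -80.1 kcal/mol between the separate, relaxed molecules of the two sides, in electronic energy at M06-2X/6-31G(d)//B3LYP-D3(BJ)/def2-SVP in the gas phase. The remaining level gives a reaction energy of -84.4 kcal/mol between the separate, relaxed molecules of the two sides, in electronic energy at PBE0-D3(BJ)/def2-SVP//B3LYP-D3(BJ)/def2-SVP in the gas phase. Outside that comparison, ωB97M-V/def2-TZVP, which benchmarks usually find more accurate, gives this step a barrier of 19.8 kcal/mol and a reaction energy of -75.0 kcal/mol on the same geometries.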